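The molecule is `C1COC([C:6]([CH2:9][CH2:7][CH:2]=[CH2:4])=[CH2:5])O1`. C6 carries three things: the methylene end C5 by a double bond, the methylene C9 by a single bond, and a ring of five atoms in which one carbon sits between two oxygens. That ring carbon is the one bonded to C6. From C9 the chain runs through C7 to C2, and C2 is doubly bonded to the terminal methylene C4. No other group sits on a reacting atom.

Which bonds must change? C4-C5 forms between the two methylene ends, and C7-C9 breaks in the middle of the chain. C2-C7 rises to a double bond and C9-C6 rises to a double bond. C4-C2 drops to a single bond and C6-C5 drops to a single bond. The product `C1COC([C:6](=[CH2:9])[CH2:5][CH2:4][CH:2]=[CH2:7])O1` is the same compound as the starting material, with the labels exchanged. At the transition state the reacting atoms form a ring of six atoms, in the boat shape.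

What would one expect from the drawing alone? The forecaster reasoned that the acetal ring is saturated and that its oxygens are not attached to C6. It thought the group could therefore steady spin or charge at C6 only weakly, so the electronic picture should stay close to that of the unsubstituted diene. The forecaster argued that the boat arrangement sets the two three-carbon halves eclipsed over one another, and it expected this to cost energy on top of what the chair alternative would need. From these two considerations the forecaster inferred its value for the barrier.

The forecaster reasoned that a rearrangement with identical ends should place its transition state centrally. It thought that a group at C6 able to accept a little spin or charge would tighten the transition state, so that C4-C5 would change before C7-C9. The forecaster pictured one continuous motion and expected no intermediate.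

Now to the path itself. Two conventions apply: the level is B3LYP-D3(BJ)/def2-SVP in the gas phase and the energies are given in electronic energy, unless something else is named; a barrier is counted from the minimum at the reactant end of the path. Also, the bond orders are of Wiberg's kind, in the IAO basis and the charges are IAO charges.

Where do the two ends of the new bond stand near the start of the stretch? The computed path shows that 5% into the stretch of the path in which the bonds change, the electronic energy at B3LYP-D3(BJ)/def2-SVP in the gas phase stands at 17.7 kcal/mol above the minimum at the reactant end of the path; C4-C5 is 2.59 Å long (bond order 0.05), C7-C9 is 1.66 Å long (0.91).

How high is the top? The calculation finds a barrier of 38.0 kcal/mol in electronic energy above the minimum at the reactant end of the path at B3LYP-D3(BJ)/def2-SVP in the gas phase. On the same geometries the second method yields a barrier of 44.0 kcal/mol in electronic energy above the minimum at the reactant end of the path at ωB97M-V/def2-TZVP//B3LYP-D3(BJ)/def2-SVP in the gas phase. As to the height, the blind forecast of 39.0 kcal/mol for the barrier in electronic energy above the minimum at the reactant end of the path at B3LYP-D3(BJ)/def2-SVP in the gas phase was 1.0 kcal/mol too high, which counts as a hit.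

Where along the stretch is the top located? The transition state lies at 50% of the stretch of the path in which the bonds change. On this question of position, the blind forecast that the transition state would be central holds: judged by how far the bond changes have come, the transition state is central.

Beyond the top, the thing to look at is the same pair of distances on the product side. There, 75% into the stretch of the path in which the bonds change, the electronic energy at B3LYP-D3(BJ)/def2-SVP in the gas phase stands at 29.3 kcal/mol above the minimum at the reactant end of the path; C4-C5 is 1.89 Å long (bond order 0.77), C7-C9 is 2.42 Å long (0.14).

Do the two bonds change one by one? C7-C9 is half changed at 46% of the stretch of the path in which the bonds change, and C4-C5 is half changed at 54% of that stretch. Concerning the sequence, the blind forecast that C4-C5 would change before C7-C9 along the path has the numbers leaning against it: they put C7-C9 ahead, though not by enough on every measure for a firm call.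

Is there any resting place on the way? The forecast that the path would run in one stage holds: the path has a single stage.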